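Which bonds does the step `C[N:2]=[N+:7]=[N-:4].NC(=O)[CH:5]=[CH2:6]>>C[N:2]1[N:7]=[N:4][C@H:5](C(N)=O)[CH2:6]1` make and break, and what barrier does it carry?

The step drawn here, read from left to right, is a 1,3-dipolar cycloaddition of an azide to an alkene.

N2-C6 and N4-C5 are the two bonds to be made, and no bond breaks as drawn. N2-N7 drops to a single bond, and C6-C5 drops to a single bond. In the azide `C[N:2]=[N+:7]=[N-:4]`, N2 carries the methyl group, N7 is the inner nitrogen with the formal positive charge, and N4 is the terminal nitrogen with the formal negative charge. In the alkene `NC(=O)[CH:5]=[CH2:6]`, C5 bears the amide group and one hydrogen, and C6 is the methylene end. The product `C[N:2]1[N:7]=[N:4][C@H:5](C(N)=O)[CH2:6]1` is a five-membered ring with no formal charge on any atom, and C5 is a stereocentre drawn in one configuration.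

A solvent model enters by single points alone, on the geometries optimised in the gas phase; the barriers told here are electronic energies, all at B3LYP-D3(BJ)/def2-SVP; the zero of every barrier is the separated molecules. For this step a barrier of 11.6 kcal/mol in a conductor-like polarizable continuum model of acetonitrile stands beside one of 10.2 kcal/mol in the SMD (solvation model based on density) continuum model of acetonitrile, and the shift is -1.4 kcal/mol. Taking the 647 counted steps of the class together, the median of the shifts is -1.4 kcal/mol, and -1.7 kcal/mol to -1.0 kcal/mol is the span of eight in ten; this step belongs to those counted and lies within that span. Should a further step of the class come up, the estimate of the barrier in the SMD model of acetonitrile is the value in the conductor-like model of acetonitrile less 1.4 kcal/mol; the margin that goes with the estimate is 0.4 kcal/mol, the farthest that the span runs from its median; the margin tells how well the one model's barrier can stand in for the other's, nothing on either model's accuracy. For the step at hand, 11.6 kcal/mol less 1.4 kcal/mol gives 10.2 kcal/mol, the very value computed in the SMD model of acetonitrile, to the tenth; the barrier in the conductor-like model of acetonitrile, left as it is, lies 1.4 kcal/mol from the value computed in the SMD model of acetonitrile.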